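I start with what is drawn. The reactant is `CCO/[CH:8]=[N:7]/[CH3:1]`. C8 carries an ethoxy group through oxygen, one hydrogen, H8, and a double bond to N7. N7 carries a methyl group, C1, and H1 is one of its hydrogens. H8 and H1 sit on the two carbons that flank N7.

Now the products: `CCO[C-:8]=[N+:7]=[CH2:1]` and `[H][H]`. I go through the bonds one by one. C8-H8 breaks. C1-H1 breaks. H8-H1 forms, and the two hydrogens leave as dihydrogen. N7-C1 rises to a double bond. What stays is drawn with a positive formal charge on N7, a negative one on C8, and double bonds from N7 to both carbons. The ethoxy group is untouched. All of it happens in the same step.

I need a convention before any energy: energies are given in electronic energy at B3LYP-D3(BJ)/def2-SVP in the gas phase, unless something else is named, and a barrier is counted from the minimum at the reactant end of the path. The saddle point and the minima on both sides were optimised at B3LYP-D3(BJ)/def2-SVP; every other level is a single point on those geometries.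

My questions are these. How high is the barrier at the geometry's own level? What does each of the other levels give for the same saddle point? By how much does each differ from the first?

The barriers come first. For this loss of dihydrogen, the barrier in electronic energy above the minimum at the reactant end of the path in the gas phase, always with the saddle point and the minima on both sides as optimised at B3LYP-D3(BJ)/def2-SVP, comes to 78.4 kcal/mol at B3LYP-D3(BJ)/def2-SVP, 79.4 kcal/mol at B3LYP/def2-SVP, 85.6 kcal/mol at M06-2X/def2-TZVP and 85.4 kcal/mol at ωB97M-V/def2-TZVP.

Next, the dispersion term alone. Here at B3LYP-D3(BJ)/def2-SVP, in electronic energy, the D3(BJ) dispersion term moves the barrier, counted from the minimum at the reactant end of the path, by 1.0 kcal/mol, which counts as about the same.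

The reaction energies get their own look. At the geometry's own level I find a reaction energy in electronic energy between the minima at the two ends of the path at B3LYP-D3(BJ)/def2-SVP in the gas phase that comes to 67.4 kcal/mol. The second entry is a reaction energy in electronic energy between the minima at the two ends of the path at B3LYP/def2-SVP//B3LYP-D3(BJ)/def2-SVP in the gas phase that comes to 67.2 kcal/mol. The third is a reaction energy in electronic energy between the minima at the two ends of the path at M06-2X/def2-TZVP//B3LYP-D3(BJ)/def2-SVP in the gas phase that comes to 70.7 kcal/mol. The fourth is a reaction energy in electronic energy between the minima at the two ends of the path at ωB97M-V/def2-TZVP//B3LYP-D3(BJ)/def2-SVP in the gas phase that comes to 72.1 kcal/mol.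

Now the shifts against the geometry's own level, in the same order. As computed, in electronic energy in the gas phase, the change from B3LYP-D3(BJ)/def2-SVP to M06-2X/def2-TZVP//B3LYP-D3(BJ)/def2-SVP raises the barrier, counted from the minimum at the reactant end of the path, by 7.2 kcal/mol. Then the remaining level: in electronic energy in the gas phase, the change from B3LYP-D3(BJ)/def2-SVP to ωB97M-V/def2-TZVP//B3LYP-D3(BJ)/def2-SVP raises the barrier, counted from the minimum at the reactant end of the path, by 7.0 kcal/mol.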